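I start with what the forecaster had. It could see the structures, the bonds that change, the level of theory, the medium and the question. It could see no number of the calculation. I take the same position and read the drawing.

The step as drawn: `CO[B:5](OC)[C:9](C)(C)[C:4](CC#N)=[O:8]>>CO[B:5](OC)[O:8][C:4](CC#N)=[C:9](C)C`.

The step drawn here, read from left to right, is a 1,3-shift of boron from carbon to oxygen in an alpha-boryl ketone.

On the left, B5 carries two methoxy groups and sits on C9. C9 carries two methyl groups and is joined to C4. C4 carries the cyanomethyl group and is doubly bonded to O8. On the right, B5 sits on O8, and C4 is doubly bonded to C9. So B5-O8 forms and B5-C9 breaks. C9-C4 rises to a double bond. C4-O8 drops to a single bond. That is my reading of the structures, and I commit to it.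

Now the forecast. The forecaster pictured the carbonyl oxygen attacking the empty orbital on boron. It reasoned that the two methoxy groups donate into that orbital. It judged the boron only moderately electrophilic. It expected that to make the oxygen attack harder. The forecaster thought the tetrasubstituted alkene would push the step forward. It also argued that the new boron-oxygen bond would be much stronger than the boron-carbon bond it replaces. It concluded that the step should run clearly downhill. The transition state should then not be late, it reasoned. Weighing these pulls, the forecaster guessed a figure for the barrier. It guessed a stretched B5-C9 and a shortened B5-O8 at the transition state, with a length for each. It expected a central transition state.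

I turn to the calculation and take one item at a time. Unless the sentence names something else, read every energy as electronic energy at B3LYP-D3(BJ)/def2-TZVP on geometries from B3LYP-D3(BJ)/def2-SVP in the gas phase and every barrier as measured from the reactant at its lowest located minimum.

The energy comes up now. The step costs a barrier of 30.4 kcal/mol above the reactant at its lowest located minimum, in electronic energy at B3LYP-D3(BJ)/def2-TZVP//B3LYP-D3(BJ)/def2-SVP in the gas phase. The blind forecast of 22.0 kcal/mol for the barrier in electronic energy above the reactant at its lowest located minimum at B3LYP-D3(BJ)/def2-TZVP//B3LYP-D3(BJ)/def2-SVP in the gas phase was 8.4 kcal/mol too low.

Geometry is next. I begin with the bond that must go, which starts as B5-C9 at 1.62 Å at the reactant end of the path. The saddle point has B5-C9 at 1.83 Å at the transition state. The forecast of 1.95 Å for B5-C9 was 0.12 Å too long, which counts as a hit.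

Now the bond to oxygen. The path closes with B5-O8 at 1.38 Å at the product end of the path. The optimised saddle point has B5-O8 at 1.64 Å at the transition state. The forecast of 1.75 Å for B5-O8 was 0.11 Å too long, which counts as a hit.

Lengths are done, and I move to the electrons. By bond order is meant the Wiberg bond order in the IAO basis, by charge the IAO charge, at B3LYP-D3(BJ)/def2-SVP.

At the saddle point I read a B5-O8 bond order of 0.58 at the transition state and a B5-C9 bond order of 0.52. Around C4 I read a C9-C4 bond order of 1.24 and a C4-O8 bond order of 1.35. The charges come in pairs, one atom at a time. For C9 the calculation has -0.15 e on C9 at the reactant end of the path, then -0.11 e on C9 at the transition state. For O8 it has -0.40 e on O8 at the reactant end of the path, then -0.40 e on O8 at the transition state.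

How far have the two bonds come? B5-O8 has made 54% of its change in bond order, and B5-C9 has made 41% of its change in bond order. The two forming and breaking bonds have made 47% of their change in bond order on average. One more fact about the path: the path runs in one stage. The blind forecast that the transition state would be central holds: the transition state is central.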